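On the left of `C[CH:7]=[N+:2]=[N-:4].CCC[C:1]1=[CH:6]CCC1>>CCC[C@:1]12CCC[C@H:6]1[N:4]=[N:2][C@H:7]2C`, C7 carries a methyl group and a hydrogen and is joined to N2, which is joined to the terminal N4. In the alkene, C1 carries a propyl group, C6 carries a hydrogen, and the two share a double bond inside a five-membered carbon ring. C7-C1 forms, N4-C6 forms, C7-N2 drops to a single bond and C1-C6 drops to a single bond. The product holds a second five-membered ring, built from C7, N2, N4, C6 and C1. As drawn, from left to right, this step is a 1,3-dipolar cycloaddition of a diazo compound to an alkene.

The forecaster reasoned that no strong electronic bias would narrow the frontier orbital gap here. It judged that the ring double bond would be reasonably reactive. It expected the propyl group on C1 and the methyl group on C7 to raise the barrier. The forecaster expected the step to release energy, since a carbon-carbon pi bond and a carbon-nitrogen pi bond would be traded for two new sigma bonds. The fused bicycle and the quaternary centre should temper that gain.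

How high, then, is the saddle point? What follows is electronic energy at ωB97M-V/def2-TZVP on geometries from B3LYP-D3(BJ)/def2-SVP in the gas phase, with each barrier counted from the separated molecules, wherever nothing else is named. The calculation places the step at a barrier of 16.6 kcal/mol in electronic energy above the separated molecules at ωB97M-V/def2-TZVP//B3LYP-D3(BJ)/def2-SVP in the gas phase. The blind forecast of 23.0 kcal/mol for the barrier in electronic energy above the separated molecules at ωB97M-V/def2-TZVP//B3LYP-D3(BJ)/def2-SVP in the gas phase was 6.4 kcal/mol too high.

With zero-point energy included, the step shows a barrier of 18.1 kcal/mol in electronic energy with zero-point energy above the separated molecules at ωB97M-V/def2-TZVP//B3LYP-D3(BJ)/def2-SVP in the gas phase. The enthalpy of activation is the heat content of the saddle point minus that of the reactants, with zero-point and thermal energy counted in. That quantity comes to a barrier of 17.3 kcal/mol in enthalpy above the separated molecules at ωB97M-V/def2-TZVP//B3LYP-D3(BJ)/def2-SVP in the gas phase. Free energy enters with a barrier of 31.8 kcal/mol in free energy (harmonic, 1 atm) above the separated molecules at ωB97M-V/def2-TZVP//B3LYP-D3(BJ)/def2-SVP in the gas phase. The treatment of low modes gives a barrier of 31.7 kcal/mol in free energy (low modes after Grimme, 1 atm) above the separated molecules at ωB97M-V/def2-TZVP//B3LYP-D3(BJ)/def2-SVP in the gas phase. Under the other standard state, the harmonic count gives a barrier of 29.9 kcal/mol in free energy (harmonic, 1 M) above the separated molecules at ωB97M-V/def2-TZVP//B3LYP-D3(BJ)/def2-SVP in the gas phase. The low-mode count under that state gives a barrier of 29.9 kcal/mol in free energy (low modes after Grimme, 1 M) above the separated molecules at ωB97M-V/def2-TZVP//B3LYP-D3(BJ)/def2-SVP in the gas phase.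

The count can also begin at the complex that the two partners form. From that zero, the step shows a barrier of 20.0 kcal/mol in electronic energy above the complex of the two partners at ωB97M-V/def2-TZVP//B3LYP-D3(BJ)/def2-SVP in the gas phase. Free energy from the same complex comes to a barrier of 25.3 kcal/mol in free energy (harmonic, 1 M) above the complex of the two partners at ωB97M-V/def2-TZVP//B3LYP-D3(BJ)/def2-SVP in the gas phase.

Where does the step lead? The two sides show a -41.5 kcal/mol reaction energy in electronic energy between the separate, relaxed molecules of the two sides at ωB97M-V/def2-TZVP//B3LYP-D3(BJ)/def2-SVP in the gas phase. The blind forecast of -35.0 kcal/mol for the reaction energy in electronic energy between the separate, relaxed molecules of the two sides at ωB97M-V/def2-TZVP//B3LYP-D3(BJ)/def2-SVP in the gas phase was 6.5 kcal/mol too high. The path has a -36.8 kcal/mol reaction energy in electronic energy between the minima at the two ends of the path at ωB97M-V/def2-TZVP//B3LYP-D3(BJ)/def2-SVP in the gas phase. The same path also has a -28.9 kcal/mol reaction energy in electronic energy between the minima at the two ends of the path at B3LYP-D3(BJ)/def2-SVP in the gas phase.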